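`[H]/[N:1]=[N:7]/[C-:3]=[NH2+].O=[C:8]=[NH:9]`

What has to be known about this ring closure, and which number settles each point? Begin with the ring itself. The reacting atoms are N1, N7, C3, C8 and N9, and at the transition state they form a ring of five atoms. Three of them come from `[H]/[N:1]=[N:7]/[C-:3]=[NH2+]`, where N1 is joined to N7 and N7 to C3. The other two come from `O=[C:8]=[NH:9]`, where C8 carries the oxygen and is joined to N9. The product is `N[c:3]1[nH:9][c:8](=O)[nH:1][n:7]1`, a five-membered ring with an amino group on C3 and a carbonyl group at C8.

Reading the drawn structures side by side, two bonds form. N9-C3 forms between the carbon that bears the formal negative charge and the nitrogen end of the second partner. N1-C8 forms between the terminal nitrogen of the first partner and the carbonyl carbon. Inside the first partner, N1-N7 drops to a single bond, N7-C3 rises to a double bond, and the bond from C3 to the NH2 nitrogen drops to a single bond. Inside the second partner, N9-C8 drops to a single bond.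

That leaves three questions which the drawings leave open. Where on the path does the transition state lie? How high is it? Do the two new bonds close together or one after the other?

Nothing can be weighed until the terms are fixed. For the energies, the level is B3LYP-D3(BJ)/def2-SVP in the gas phase and the energies are given in electronic energy, unless something else is named; a barrier is counted from the complex of the two partners. For the bonds, bond orders are Wiberg bond orders in the IAO basis.

The place to look at is the top of the energy profile, and what matters there is how the two contacts N9-C3 and N1-C8 stand. In the calculation, at 30% of the stretch of the path in which the bonds change the electronic energy at B3LYP-D3(BJ)/def2-SVP in the gas phase is 20.8 kcal/mol above the complex of the two partners, with N9-C3 at 2.65 Å (bond order 0.12), N1-C8 at 1.75 Å (0.54).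

How much trust does a single method deserve for the height? The path's own value is a 20.8 kcal/mol barrier in electronic energy above the complex of the two partners at B3LYP-D3(BJ)/def2-SVP in the gas phase. A second energy evaluation on the same geometry yields a 20.3 kcal/mol barrier in electronic energy above the complex of the two partners at ωB97M-V/def2-TZVP//B3LYP-D3(BJ)/def2-SVP in the gas phase.

Beyond the top, the thing to watch is the carbon C3 and its distance to N9, and beside it the energy relative to the starting complex. On the product side, at 76% of the stretch of the path in which the bonds change the electronic energy at B3LYP-D3(BJ)/def2-SVP in the gas phase is 8.4 kcal/mol below the complex of the two partners, with N9-C3 at 1.89 Å (bond order 0.75), N1-C8 at 1.41 Å (1.05).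

One question remains, the sequence of the two closures. Two points are only two snapshots, so the answer has to come from the whole course of the bond orders. Followed over that course, along the path N9-C3 lags behind N1-C8.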